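Look at the two structures with me. The forecaster thought at once of a shift from one atom to its neighbour. You can check what is drawn. The reactant `C[CH:9](O)[C:4]1=[N:5]C=C(N)C1` is a five-membered ring. C4 is doubly bonded to N5 and carries C9 outside the ring. C9 itself bears a methyl group and a hydroxyl group. In the product `C[CH:9](O)[N+:5]1=[C-:4]CC(N)=C1` the same carbon hangs on the nitrogen. N5 then has a formal positive charge and C4 a formal negative one. The C9-C4 bond breaks and the C9-N5 bond forms, and nothing else is exchanged.

How did the forecast go from there? The forecaster reasoned that a product with separated charges and nothing around it to steady them should lie high above the reactant. It reasoned that the barrier would have to exceed that gap. The forecaster judged a shift of an alkyl carbon across a double bond to be orbitally awkward and costly. The forecaster thought that the hydroxyl group on C9 could help a little by letting that carbon carry some positive character. The amino group, in the forecaster's view, would support only the cationic nitrogen side. From all this it expected a costly but finite climb.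

And the geometry? The forecaster argued that a product so high in energy should lend its look to the transition state. It expected the old bond to be strongly stretched, and it expected the new bond to be closer to its final length. C9 was pictured by the forecaster as a bridge over both ring atoms that would lean toward nitrogen. The forecaster concluded that the transition state would be late.

Now to the calculation, geometry before energy. What kind of path is it? The path runs in one stage. The migrating carbon starts with C9-C4 at 1.51 Å at the reactant end of the path. At the saddle point the optimised structure has C9-C4 at 2.03 Å at the transition state. The forecast of 2.05 Å for C9-C4 was 0.02 Å too long, which counts as a hit. Turn to the nitrogen side, where you find C9-N5 at 1.88 Å. On that distance: the forecast of 1.80 Å for C9-N5 was 0.08 Å too short, which counts as a hit. When the shift is complete, the new bond stands with C9-N5 at 1.49 Å at the product end of the path.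

How high is the saddle point? One convention is needed here: unless something else is named, an energy here is an electronic energy at M06-2X/def2-TZVP on geometries from B3LYP-D3(BJ)/def2-SVP in the gas phase, and a barrier is counted from the minimum at the reactant end of the path. Three functionals were tried on the same structures: with the saddle point and the minima on both sides kept as optimised at B3LYP-D3(BJ)/def2-SVP, the barrier in electronic energy above the minimum at the reactant end of the path in the gas phase comes to 88.3 kcal/mol at B3LYP-D3(BJ)/def2-SVP, 86.7 kcal/mol at ωB97M-V/def2-TZVP and 87.5 kcal/mol at M06-2X/def2-TZVP. As for the height, the blind forecast of 55.0 kcal/mol for the barrier in electronic energy above the minimum at the reactant end of the path at M06-2X/def2-TZVP//B3LYP-D3(BJ)/def2-SVP in the gas phase was 32.5 kcal/mol too low. The gap between the two minima comes out as a 31.4 kcal/mol reaction energy in electronic energy between the minima at the two ends of the path at M06-2X/def2-TZVP//B3LYP-D3(BJ)/def2-SVP in the gas phase.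

How far have the bonds come at the top? A word on the measures: the bond orders are of Wiberg's kind, in the IAO basis and the charges are IAO charges, at B3LYP-D3(BJ)/def2-SVP. For the new bond, C9-N5 has made 46% of its change in bond order at the transition state. For the old one, C9-C4 has made 63% of its change in bond order. Over the pair, the two forming and breaking bonds have made 54% of their change in bond order on average. That leaves the place of the saddle point on the path: the blind forecast that the transition state would be late does not hold: this is a central transition state.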